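Which atom of the other molecule goes to which end of the dipole when these two add to one another?

Let us take it slowly, from the structures. Both ways begin from the same pair, `FC(F)[C:7]#[N+:5][S-:2]` and `FC(F)(F)[N:3]=[CH2:9]`, and what differs between them is only which atom meets which. In the dipole, C7 carries the difluoromethyl group and is drawn with a triple bond to N5; N5 holds the positive formal charge and S2 the negative one. In the other molecule, N3 carries the trifluoromethyl group and a double bond to the methylene carbon C9. The two ends of the dipole are C7 and S2, the two ends of the double bond are N3 and C9, and each end of the dipole takes one new bond. That leaves exactly two ways to pair them.

One pairing joins the two carbons: `FC(F)[C:7]#[N+:5][S-:2].FC(F)(F)[N:3]=[CH2:9]>>FC(F)[C:7]1=[N:5][S:2][N:3](C(F)(F)F)[CH2:9]1`. The carbon to dipole carbon path: this way round is one of two ways in which these two partners could add; calculation alone does not settle which way such partners take in an experiment. Here C7-C9 forms and S2-N3 forms, and the product is `FC(F)C1=NSN(C(F)(F)F)C1`.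

The other pairing, the carbon to dipole sulfur path, puts the nitrogen on C7 and the methylene carbon on the sulfur: `FC(F)[C:7]#[N+:5][S-:2].FC(F)(F)[N:3]=[CH2:9]>>FC(F)[C:7]1=[N:5][S:2][CH2:9][N:3]1C(F)(F)F`. Here C7-N3 forms and S2-C9 forms, and the product is `FC(F)C1=NSCN1C(F)(F)F`.

Each product holds a five-membered ring. Now walk round the two rings from C7 through N5 and S2. In the one product the next atoms are N3 and then C9; in the other they are C9 and then N3. The difluoromethyl group stays on C7 and the trifluoromethyl group stays on N3 in both. On either path C9-N3 drops to a single bond, and C7-N5 stands as a double bond in the ring.

One convention for what comes: the bond orders are of Wiberg's kind, in the IAO basis, at B3LYP-D3(BJ)/def2-SVP. Three things are open now. How far have the new bonds come at each transition state? How high is each barrier? And what tells the two transition states apart?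

Follow the pairing of the two carbons up to its saddle point. There, C7-C9 has made 35% of its change in bond order at the transition state of the carbon to dipole carbon path, and S2-N3 has made 24% of its change in bond order. Put as one figure, on average the two forming bonds stand at 29% of their change in bond order.

Now turn to the pairing that puts the nitrogen on C7. Here C7-N3 has made 24% of its change in bond order at the transition state of the carbon to dipole sulfur path, and S2-C9 has made 30% of its change in bond order. Put as one figure, on average the two forming bonds stand at 27% of their change in bond order.

All of this says where the bonds stand at each saddle point, and the height of each is still open. For energies, the level is ωB97M-V/def2-TZVP//B3LYP-D3(BJ)/def2-SVP in the gas phase and the energies are given in electronic energy, unless something else is named; a barrier is counted from the separated molecules. Side by side, going from the carbon to dipole sulfur path to the carbon to dipole carbon path raises the barrier in electronic energy above the separated molecules at ωB97M-V/def2-TZVP//B3LYP-D3(BJ)/def2-SVP in the gas phase by 7.2 kcal/mol, from 0.6 kcal/mol to 7.8 kcal/mol. On these barriers, the carbon to dipole sulfur path is favoured over the carbon to dipole carbon path, of the paths computed.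

What tells the two transition states apart? Start with where each stands along its path. The transition state is early in both paths. How do the forming bonds compare as a pair?

The mean share of their change in bond order that the two forming bonds have made at the transition state of the carbon to dipole sulfur path, 27%, and that at the transition state of the carbon to dipole carbon path, 29%, are about the same. And how evenly do the two bonds move within each transition state? The synchronicity at the transition state of the carbon to dipole sulfur path, 0.90, is larger than that at the transition state of the carbon to dipole carbon path, 0.81.

The two rings at the ends of the paths remain to be placed. Where do the products stand against the separate molecules? The reaction energy in electronic energy between the separate, relaxed molecules of the two sides at ωB97M-V/def2-TZVP//B3LYP-D3(BJ)/def2-SVP in the gas phase on the carbon to dipole sulfur path, -52.7 kcal/mol, is lower than that on the carbon to dipole carbon path, -49.0 kcal/mol.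

And the barriers at the level used for the geometries? The barrier in electronic energy above the separated molecules at B3LYP-D3(BJ)/def2-SVP in the gas phase on the carbon to dipole sulfur path, -3.2 kcal/mol, is lower than that on the carbon to dipole carbon path, 2.5 kcal/mol.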